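Let us start with the ring of atoms in which the bonds change, and for that we write the step on the board: `CS/[CH:7]=[CH:2]/[CH:4]=[CH2:1].CCC[CH:5]=[O:9]>>CCC[C@@H:5]1[CH2:1][CH:4]=[CH:2][C@H:7](SC)[O:9]1`. In the chain of the diene, C1 is the methylene end and C7 carries the methylthio group. In the aldehyde, C5 carries the propyl group and O9 is the carbonyl oxygen. Reading across the arrow, C1-C5 forms and C7-O9 forms, so two new bonds join the two molecules. On the same drawing, C4-C2 rises to a double bond. C1-C4 drops to a single bond, C2-C7 drops to a single bond and C5-O9 drops to a single bond. At the saddle point, C1, C4, C2, C7, O9 and C5 form a ring of six atoms, and the shape there is endo, with the propyl group as the reference. The drawn product holds these atoms in one ring, with the methylthio group on C7 and the propyl group on C5.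

The step drawn here, read from left to right, is a hetero-Diels-Alder reaction of a diene with a heterodienophile.

Now the open questions. How high is the saddle point above the two separate molecules? What is the energy of the product side? And what do those two numbers become when we change the level and leave the structures alone?

The saddle point and the minima on both sides are optimised at B3LYP-D3(BJ)/def2-SVP, and every other level here is a single point on those geometries. Here the level is B3LYP-D3(BJ)/def2-SVP in the gas phase, energies are told in electronic energy and a barrier is measured from the separated molecules, save where something else is named. For the saddle point, the calculation finds a barrier of 16.9 kcal/mol above the separated molecules, in electronic energy at B3LYP-D3(BJ)/def2-SVP in the gas phase. Across the whole step we have a reaction energy that comes to -26.0 kcal/mol between the separate, relaxed molecules of the two sides, in electronic energy at B3LYP-D3(BJ)/def2-SVP in the gas phase.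

We now hold the structures fixed and take the other levels one at a time. What does B3LYP/def2-SVP assign to this saddle point? On those geometries it yields a barrier of 25.0 kcal/mol above the separated molecules, in electronic energy at B3LYP/def2-SVP//B3LYP-D3(BJ)/def2-SVP in the gas phase. For the two ends of the step it has a reaction energy that comes to -16.1 kcal/mol between the separate, relaxed molecules of the two sides, in electronic energy at B3LYP/def2-SVP//B3LYP-D3(BJ)/def2-SVP in the gas phase. From B3LYP-D3(BJ)/def2-SVP to B3LYP/def2-SVP//B3LYP-D3(BJ)/def2-SVP the barrier, counted from the separated molecules, rises by 8.1 kcal/mol; both barriers are in electronic energy in the gas phase.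

We write PBE0-D3(BJ)/def2-TZVP on the board next. Here the saddle point stands at a barrier of 17.1 kcal/mol above the separated molecules, in electronic energy at PBE0-D3(BJ)/def2-TZVP//B3LYP-D3(BJ)/def2-SVP in the gas phase. The two ends of the step are separated by a reaction energy that comes to -27.4 kcal/mol between the separate, relaxed molecules of the two sides, in electronic energy at PBE0-D3(BJ)/def2-TZVP//B3LYP-D3(BJ)/def2-SVP in the gas phase. From B3LYP-D3(BJ)/def2-SVP to PBE0-D3(BJ)/def2-TZVP//B3LYP-D3(BJ)/def2-SVP the barrier, counted from the separated molecules, moves by 0.2 kcal/mol: the two values count as about the same; both barriers are in electronic energy in the gas phase.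

Then comes ωB97X-D/def2-SVP. The same geometries now carry a barrier of 20.3 kcal/mol above the separated molecules, in electronic energy at ωB97X-D/def2-SVP//B3LYP-D3(BJ)/def2-SVP in the gas phase. For the step as a whole, the calculation has a reaction energy that comes to -31.3 kcal/mol between the separate, relaxed molecules of the two sides, in electronic energy at ωB97X-D/def2-SVP//B3LYP-D3(BJ)/def2-SVP in the gas phase. From B3LYP-D3(BJ)/def2-SVP to ωB97X-D/def2-SVP//B3LYP-D3(BJ)/def2-SVP the barrier, counted from the separated molecules, rises by 3.4 kcal/mol; both barriers are in electronic energy in the gas phase.

The remaining entry on our list is ωB97X-D/def2-TZVP. On the same geometries it yields a barrier of 22.9 kcal/mol above the separated molecules, in electronic energy at ωB97X-D/def2-TZVP//B3LYP-D3(BJ)/def2-SVP in the gas phase. On the minima of the two sides we read a reaction energy that comes to -24.1 kcal/mol between the separate, relaxed molecules of the two sides, in electronic energy at ωB97X-D/def2-TZVP//B3LYP-D3(BJ)/def2-SVP in the gas phase. From B3LYP-D3(BJ)/def2-SVP to ωB97X-D/def2-TZVP//B3LYP-D3(BJ)/def2-SVP the barrier, counted from the separated molecules, rises by 6.0 kcal/mol; both barriers are in electronic energy in the gas phase.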